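`O=[C:7]1[CH:4]=[CH:3][C@:5]1(F)c1ccncc1`

C5 carries a fluorine and a pyridine ring, joined through the carbon opposite its nitrogen. C5 is also bonded to C7, the carbonyl carbon, and to C3. C3 and C4 each carry one hydrogen and share a double bond, and C4 is bonded to C7. The ring that holds these atoms has four carbons. The reaction as drawn is `O=[C:7]1[CH:4]=[CH:3][C@:5]1(F)c1ccncc1>>O=[C:7]=[CH:4]/[CH:3]=[C:5](/F)c1ccncc1`.

The step drawn here, read from left to right, is an electrocyclic ring opening of a cyclobutenone to a vinylketene.

C7-C5 breaks. C7-C4 rises to a double bond, C3-C5 rises to a double bond, and C4-C3 drops to a single bond. The fluorine and the pyridine ring stay on C5, and the oxygen stays on C7.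

A chemist who asks how hard this step is can be handed several numbers for one and the same saddle point. Which kind of energy is meant when somebody quotes the barrier? How far does the number move from one kind to the next, and in which direction? And where does the open chain end up against the ring?

One convention comes ahead of any number: what follows is electronic energy at ωB97M-V/def2-TZVP on geometries from B3LYP-D3(BJ)/def2-SVP in the gas phase wherever nothing else is named, with each barrier counted from the reactant at its lowest located minimum. The climb from the ring to the saddle point comes out as a 25.9 kcal/mol barrier in electronic energy above the reactant at its lowest located minimum at ωB97M-V/def2-TZVP//B3LYP-D3(BJ)/def2-SVP in the gas phase.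

That figure treats the molecule as motionless. Zero-point energy is the vibrational energy that a molecule keeps even at absolute zero. With this term included, the opening stands at a 24.3 kcal/mol barrier in electronic energy with zero-point energy above the reactant at its lowest located minimum at ωB97M-V/def2-TZVP//B3LYP-D3(BJ)/def2-SVP in the gas phase. As a shift, going from electronic energy to electronic energy with zero-point energy at B3LYP-D3(BJ)/def2-SVP in the gas phase lowers the barrier, counted from the reactant at its lowest located minimum, by 1.5 kcal/mol.

Enthalpy is the next kind of energy to place, and here the opening has a 24.3 kcal/mol barrier in enthalpy above the reactant at its lowest located minimum at ωB97M-V/def2-TZVP//B3LYP-D3(BJ)/def2-SVP in the gas phase.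

Free energy is what a synthetic chemist tends to ask for, and the harmonic treatment gives a 24.5 kcal/mol barrier in free energy (harmonic, 1 atm) above the reactant at its lowest located minimum at ωB97M-V/def2-TZVP//B3LYP-D3(BJ)/def2-SVP in the gas phase.

What happens once the low modes are handled differently? The treatment after Grimme gives a 24.4 kcal/mol barrier in free energy (low modes after Grimme, 1 atm) above the reactant at its lowest located minimum at ωB97M-V/def2-TZVP//B3LYP-D3(BJ)/def2-SVP in the gas phase. Put as a shift, going from electronic energy to free energy (low modes after Grimme, 1 atm) at B3LYP-D3(BJ)/def2-SVP in the gas phase lowers the barrier, counted from the reactant at its lowest located minimum, by 1.5 kcal/mol.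

The standard state is the remaining choice. With the harmonic treatment, the change of standard state gives a 24.5 kcal/mol barrier in free energy (harmonic, 1 M) above the reactant at its lowest located minimum at ωB97M-V/def2-TZVP//B3LYP-D3(BJ)/def2-SVP in the gas phase. With the low modes after Grimme, the same change gives a 24.4 kcal/mol barrier in free energy (low modes after Grimme, 1 M) above the reactant at its lowest located minimum at ωB97M-V/def2-TZVP//B3LYP-D3(BJ)/def2-SVP in the gas phase.

Now the far end of the path, the open chain with C7 bearing the oxygen.

The step shows a reaction energy in electronic energy between the minima at the two ends of the path at B3LYP-D3(BJ)/def2-SVP in the gas phase that comes to -8.1 kcal/mol.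

The step has a reaction energy in electronic energy between the minima at the two ends of the path at ωB97M-V/def2-TZVP//B3LYP-D3(BJ)/def2-SVP in the gas phase that comes to -3.0 kcal/mol.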